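In the azomethine ylide `C/[N+:6]([CH2-:7])=[CH:3]\C`, N6 carries a methyl group and stands between two carbon ends. C7 is a bare methylene with the formal negative charge, and C3 carries a methyl group and one hydrogen, joined to the formally positive N6 by a double bond. The alkyne `C1COC(C[C:9]#[CH:8])O1` is terminal. C8 carries a hydrogen, and C9 carries a methylene group that leads to a cyclic acetal, a five-membered ring with two oxygen atoms.

Each ylide end must bond to one alkyne carbon, and that can happen in two ways. In one path, C3 bonds to C9 and C7 to C8, the substituted carbon meeting the substituted carbon: `C/[N+:6]([CH2-:7])=[CH:3]\C.C1COC(C[C:9]#[CH:8])O1>>C[N:6]1[CH2:7][CH:8]=[C:9](CC2OCCO2)[C@@H:3]1C`. In the rival path, C3 bonds to C8 and C7 to C9, the substituted carbon meeting the unsubstituted carbon: `C/[N+:6]([CH2-:7])=[CH:3]\C.C1COC(C[C:9]#[CH:8])O1>>C[N:6]1[CH2:7][C:9](CC2OCCO2)=[CH:8][C@H:3]1C`. Each path forms two carbon-carbon bonds, and the reacting atoms form a ring of five atoms at each transition state. In both products C3-N6 drops to a single bond, and the triple bond between C8 and C9 is drawn as a double bond. The products differ in where the side chain stands. In `C[N:6]1[CH2:7][CH:8]=[C:9](CC2OCCO2)[C@@H:3]1C`, C9 is bonded directly to C3, and in `C[N:6]1[CH2:7][C:9](CC2OCCO2)=[CH:8][C@H:3]1C`, C8 lies between C3 and C9.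

From these structures the forecaster reasoned that joining C3 to C8 would keep the methyl group and the acetal side chain on opposite corners of the forming ring. The pairing of C3 with C9 would force those two groups into direct proximity as the atoms bond. The forecaster argued that the highest occupied orbital of the ylide would be enlarged at C3, which is probably mistaken, as a methyl group on C3 tends to shift that orbital toward C7. The forecaster also held that the alkyl group on C9 should push the accepting orbital of the alkyne onto C8, which is probably mistaken too, as it is the occupied orbital that an alkyl group usually pushes that way. On the forecaster's premises, the match should pair C3 with C8 and C7 with C9. The forecaster expected that the path joining C3 to C8 would have the lower barrier.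

Energies are given in electronic energy at ωB97M-V/def2-TZVP//B3LYP-D3(BJ)/def2-SVP in the gas phase and a barrier is counted from the separated molecules, unless something else is named. The blind forecast that the substituted carbon at unsubstituted carbon path would have the lower barrier does not hold: the barrier in electronic energy above the separated molecules at ωB97M-V/def2-TZVP//B3LYP-D3(BJ)/def2-SVP in the gas phase on the substituted carbon at unsubstituted carbon path, -1.1 kcal/mol, and that on the substituted carbon at substituted carbon path, -2.0 kcal/mol, are about the same. Stated as a gap, the barrier in electronic energy above the separated molecules at ωB97M-V/def2-TZVP//B3LYP-D3(BJ)/def2-SVP in the gas phase of the substituted carbon at substituted carbon path and that of the substituted carbon at unsubstituted carbon path lie 0.9 kcal/mol apart, which counts as about the same. The substituted carbon at substituted carbon path and the substituted carbon at unsubstituted carbon path lie too close to name a winner.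

One convention remains for the saddle points: by bond order is meant the Wiberg bond order in the IAO basis, by charge the IAO charge, at B3LYP-D3(BJ)/def2-SVP. Take the pairing of C3 with C8 and C7 with C9: C3-C8 at the transition state of the substituted carbon at unsubstituted carbon path, 2.47 Å, is shorter than C7-C9, 2.64 Å. In terms of progress, C3-C8 and C7-C9 are about equally far along at the transition state of the substituted carbon at unsubstituted carbon path. The rival saddle point brings the pairing of C3 with C9 and C7 with C8: C7-C8 at the transition state of the substituted carbon at substituted carbon path, 2.53 Å, is shorter than C3-C9, 2.59 Å. Here too the two new bonds can be compared, and C7-C8 and C3-C9 are about equally far along at the transition state of the substituted carbon at substituted carbon path. Across the pair of saddle points, the transition state is early in both paths.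

The methyl-bearing carbon can be compared directly between the two structures: the charge on C3 at the transition state of the substituted carbon at substituted carbon path, -0.15 e, is more negative than that at the transition state of the substituted carbon at unsubstituted carbon path, -0.12 e.

The two ring products come next: the reaction energy in electronic energy between the separate, relaxed molecules of the two sides at ωB97M-V/def2-TZVP//B3LYP-D3(BJ)/def2-SVP in the gas phase on the substituted carbon at unsubstituted carbon path, -93.1 kcal/mol, and that on the substituted carbon at substituted carbon path, -92.6 kcal/mol, are about the same.

A further comparison comes from the functional and basis set used for the geometries: the barrier in electronic energy above the separated molecules at B3LYP-D3(BJ)/def2-SVP in the gas phase on the substituted carbon at substituted carbon path, -5.3 kcal/mol, is lower than that on the substituted carbon at unsubstituted carbon path, -3.9 kcal/mol.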